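`Clc1ccccc1-c1cccc([C:4]2=[CH:5][C:1](=[O:6])[C:10](=[O:2])[O:9]2)c1`

Two bonds have to break, O9-C10 and C10-C1, in the step `Clc1ccccc1-c1cccc([C:4]2=[CH:5][C:1](=[O:6])[C:10](=[O:2])[O:9]2)c1>>Clc1ccccc1-c1cccc([C:4]([CH:5]=[C:1]=[O:6])=[O:9])c1.[C-:10]#[O+:2]`. As drawn, from left to right, this step is a loss of carbon monoxide from a furan-2,3-dione to an alpha-oxoketene. The reactant holds a five-membered ring of C4, C5, C1, C10 and O9. C1 carries O6 and C10 carries O2, so the ring contains two adjacent carbonyl groups, and C4 bears the aryl group with its chlorophenyl ring, which stands outside the reacting atoms. Cutting O9-C10 and C10-C1 opens the ring and frees C10 with O2 as carbon monoxide. The remaining chain then has to rearrange its bonds: O9-C4 rises to a double bond, C5-C4 drops to a single bond, and C1-C5 rises to a double bond, while in the departing carbon monoxide C10-O2 rises to a triple bond. O9 ends as the ketone oxygen on C4, and C1 with O6 forms the ketene end of the chain.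

The saddle point and the minima on both sides were optimised at B3LYP-D3(BJ)/def2-SVP. The levels M06-2X/def2-TZVP and ωB97M-V/def2-TZVP are single points on those structures. How far does the barrier of this step differ from level to level? And how high does the saddle point stand above the reactant at each of the three? The level is B3LYP-D3(BJ)/def2-SVP in the gas phase and the energies are given in electronic energy, unless something else is named; a barrier is counted from the reactant at its lowest located minimum.

The shifts come first, starting with the level named second above. Going from B3LYP-D3(BJ)/def2-SVP to M06-2X/def2-TZVP//B3LYP-D3(BJ)/def2-SVP, in electronic energy in the gas phase, moves the barrier, counted from the reactant at its lowest located minimum, by 0.9 kcal/mol, which counts as about the same. The same question then goes to the remaining level. Going from B3LYP-D3(BJ)/def2-SVP to ωB97M-V/def2-TZVP//B3LYP-D3(BJ)/def2-SVP, in electronic energy in the gas phase, moves the barrier, counted from the reactant at its lowest located minimum, by 0.3 kcal/mol, which counts as about the same.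

Next come the barriers themselves, in the same order. For the optimised saddle point, the calculation yields a barrier of 28.2 kcal/mol in electronic energy above the reactant at its lowest located minimum at B3LYP-D3(BJ)/def2-SVP in the gas phase. The first single point on that structure gives a barrier of 29.1 kcal/mol in electronic energy above the reactant at its lowest located minimum at M06-2X/def2-TZVP//B3LYP-D3(BJ)/def2-SVP in the gas phase. The second single point gives a barrier of 28.0 kcal/mol in electronic energy above the reactant at its lowest located minimum at ωB97M-V/def2-TZVP//B3LYP-D3(BJ)/def2-SVP in the gas phase.

What separates the two ends of the step? On one side stands `O=C1C=C(c2cccc(-c3ccccc3Cl)c2)OC1=O`, and on the other stand `O=C=CC(=O)c1cccc(-c2ccccc2Cl)c1` and `[C-]#[O+]`. The level of the optimisation assigns this pair of sides a reaction energy of 22.2 kcal/mol in electronic energy between the separate, relaxed molecules of the two sides at B3LYP-D3(BJ)/def2-SVP in the gas phase. The first single point assigns them a reaction energy of 14.8 kcal/mol in electronic energy between the separate, relaxed molecules of the two sides at M06-2X/def2-TZVP//B3LYP-D3(BJ)/def2-SVP in the gas phase. The second single point assigns them a reaction energy of 14.1 kcal/mol in electronic energy between the separate, relaxed molecules of the two sides at ωB97M-V/def2-TZVP//B3LYP-D3(BJ)/def2-SVP in the gas phase.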